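`CC(C)(C)[C@@:8]1(C)[CH:1]=[CH:3][C:2]1=O`

C2-C8 is the bond that has to break in `CC(C)(C)[C@@:8]1(C)[CH:1]=[CH:3][C:2]1=O>>CC(C)(C)/[C:8](C)=[CH:1]/[CH:3]=[C:2]=O`, and the drawing shows no new link between any two atoms. As drawn, from left to right, this step is an electrocyclic ring opening of a cyclobutenone to a vinylketene. The reactant is a four-membered ring carrying a ketone. Going round it, C8 joins C1, C1 is double-bonded to C3, C3 joins C2, and C2, which holds the carbonyl oxygen, closes back onto C8. C8 also carries a tert-butyl group and a methyl group, and both stay on it in the open chain. Comparing the two drawings, C1-C8 rises to a double bond, C2-C3 rises to a double bond, and C3-C1 drops to a single bond.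

That leaves plain questions for a chemist reading the drawing. How far apart are C2 and C8 at the saddle point? How far has the rest of the ring moved by then? Does charge gather at either end of the breaking bond? How high is the climb, and where does the step end?

The optimised ring starts with a C2-C8 distance of 1.58 Å at the reactant end of the path, and the saddle point has a C2-C8 distance of 2.13 Å at the transition state. Bond orders are Wiberg bond orders in the IAO basis and charges are IAO charges, at B3LYP-D3(BJ)/def2-SVP. The breaking bond stands at a C2-C8 bond order of 0.40 at the transition state, and the other ring bonds carry a C2-C3 bond order of 1.35, a C1-C8 bond order of 1.33 and a C3-C1 bond order of 1.41. In terms of progress, C2-C8 has covered 60% of the way to its product bond order. Placed between reactant and product, the transition state is late. Over the whole path, along the path the bonds change in one stage.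

Now the two ends of the breaking bond. The starting ring has C2 with a charge of 0.37 e at the reactant end of the path and C8 with a charge of -0.01 e. The saddle point has C2 with a charge of 0.38 e at the transition state and C8 with a charge of -0.05 e.

Next comes the climb. What follows is electronic energy at ωB97M-V/def2-TZVP on geometries from B3LYP-D3(BJ)/def2-SVP in the gas phase wherever nothing else is named, with each barrier counted from the reactant at its lowest located minimum. In the calculation, the barrier in electronic energy above the reactant at its lowest located minimum in the gas phase, always with the saddle point and the minima on both sides as optimised at B3LYP-D3(BJ)/def2-SVP, comes to 28.2 kcal/mol at B3LYP-D3(BJ)/def2-SVP, 26.4 kcal/mol at B3LYP-D3(BJ)/def2-TZVP, 30.5 kcal/mol at M06-2X/def2-TZVP, 31.1 kcal/mol at PBE0-D3(BJ)/def2-SVP and 31.7 kcal/mol at ωB97M-V/def2-TZVP. What does a continuum medium do to this climb? For the polar case, the barrier, counted from the reactant at its lowest located minimum, rises by 1.5 kcal/mol on the way from the gas phase into the SMD (solvation model based on density) continuum model of acetonitrile, at B3LYP-D3(BJ)/def2-SVP, in electronic energy. For the other medium, the barrier, counted from the reactant at its lowest located minimum, moves by 0.8 kcal/mol, which counts as about the same, on the way from the gas phase into the SMD (solvation model based on density) continuum model of toluene, at B3LYP-D3(BJ)/def2-SVP, in electronic energy. The open chain `C/C(=C\C=C=O)C(C)(C)C` closes the step with a reaction energy of -2.1 kcal/mol in electronic energy between the reactant and the product, each at its lowest located minimum at ωB97M-V/def2-TZVP//B3LYP-D3(BJ)/def2-SVP in the gas phase.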